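I start with the ring of atoms in which the bonds change. I trace it in `Clc1ccccc1/[CH:4]=[CH:6]/[O:3][CH2:1][CH:7]=[CH2:8]`: O3, C1, C7, C8, then across a gap to C4, then C6, and back to O3. Six atoms. At the saddle point these reacting atoms form a ring of six atoms, and its shape is a chair.

Now the bonds, one by one. C4-C8 forms. O3-C1 breaks. C6-O3 rises to a double bond, and that gives the aldehyde group. C1-C7 rises to a double bond, and that gives the new vinyl end. C4-C6 drops to a single bond. C7-C8 drops to a single bond. One bond forms, one bond breaks, four change their order. The allyl group has turned end for end: it left oxygen at C1 and it holds carbon at C8. C4 still carries the chlorophenyl ring, and it is now a stereocentre. I write down the product: `Clc1ccccc1[C@H:4]([CH2:8][CH:7]=[CH2:1])[CH:6]=[O:3]`.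

The saddle point and the minima on both sides were optimised at B3LYP-D3(BJ)/def2-SVP in the gas phase. Every other level is a single point on those geometries.

What is open? How high is the barrier at the geometry's own level? What does each other level give for it? By how much does each one differ from the geometry's own?

I need a convention before any energy: energies are given in electronic energy at B3LYP-D3(BJ)/def2-SVP in the gas phase, unless something else is named, and a barrier is counted from the reactant at its lowest located minimum.

The barriers come next. For the climb to the chair, the calculation gives a barrier in electronic energy above the reactant at its lowest located minimum at B3LYP-D3(BJ)/def2-SVP in the gas phase that comes to 26.4 kcal/mol. I keep the basis set and change the functional, and I get a barrier in electronic energy above the reactant at its lowest located minimum at PBE0-D3(BJ)/def2-SVP//B3LYP-D3(BJ)/def2-SVP in the gas phase that comes to 29.8 kcal/mol. With this functional and the other basis set there is a barrier in electronic energy above the reactant at its lowest located minimum at PBE0-D3(BJ)/def2-TZVP//B3LYP-D3(BJ)/def2-SVP in the gas phase that comes to 28.4 kcal/mol. The next level yields a barrier in electronic energy above the reactant at its lowest located minimum at M06-2X/def2-TZVP//B3LYP-D3(BJ)/def2-SVP in the gas phase that comes to 33.4 kcal/mol. The final one has a barrier in electronic energy above the reactant at its lowest located minimum at ωB97X-D/6-311+G(d,p)//B3LYP-D3(BJ)/def2-SVP in the gas phase that comes to 31.2 kcal/mol.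

Now the reaction energies. The geometry's own level has a reaction energy of -13.8 kcal/mol in electronic energy between the separate, relaxed molecules of the two sides at B3LYP-D3(BJ)/def2-SVP in the gas phase. Then I note a reaction energy of -14.7 kcal/mol in electronic energy between the separate, relaxed molecules of the two sides at PBE0-D3(BJ)/def2-SVP//B3LYP-D3(BJ)/def2-SVP in the gas phase. Beside it stands a reaction energy of -14.0 kcal/mol in electronic energy between the separate, relaxed molecules of the two sides at PBE0-D3(BJ)/def2-TZVP//B3LYP-D3(BJ)/def2-SVP in the gas phase. Then there is a reaction energy of -12.4 kcal/mol in electronic energy between the separate, relaxed molecules of the two sides at M06-2X/def2-TZVP//B3LYP-D3(BJ)/def2-SVP in the gas phase. The list ends with a reaction energy of -17.5 kcal/mol in electronic energy between the separate, relaxed molecules of the two sides at ωB97X-D/6-311+G(d,p)//B3LYP-D3(BJ)/def2-SVP in the gas phase.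

Now the shifts against the geometry's own level, same order. In electronic energy in the gas phase, the change from B3LYP-D3(BJ)/def2-SVP to PBE0-D3(BJ)/def2-SVP//B3LYP-D3(BJ)/def2-SVP raises the barrier, counted from the reactant at its lowest located minimum, by 3.4 kcal/mol. In electronic energy in the gas phase, the change from B3LYP-D3(BJ)/def2-SVP to PBE0-D3(BJ)/def2-TZVP//B3LYP-D3(BJ)/def2-SVP raises the barrier, counted from the reactant at its lowest located minimum, by 2.0 kcal/mol. In electronic energy in the gas phase, the change from B3LYP-D3(BJ)/def2-SVP to M06-2X/def2-TZVP//B3LYP-D3(BJ)/def2-SVP raises the barrier, counted from the reactant at its lowest located minimum, by 7.0 kcal/mol. In electronic energy in the gas phase, the change from B3LYP-D3(BJ)/def2-SVP to ωB97X-D/6-311+G(d,p)//B3LYP-D3(BJ)/def2-SVP raises the barrier, counted from the reactant at its lowest located minimum, by 4.8 kcal/mol.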